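`CC(=O)[C:4](CCC/[CH:8]=[CH:3]/[CH:2]=[CH2:7])=[CH2:6]`

The drawn reactant places an acetyl group directly on C4, which is doubly bonded to the methylene carbon C6. A chain of three methylene groups leaves C4 and ends at C8, and C8 starts a conjugated run through C3 and C2 to the methylene end C7. C8, C3 and C2 each bear one hydrogen, so the only substituent on this run is the chain itself. The reaction as drawn is `CC(=O)[C:4](CCC/[CH:8]=[CH:3]/[CH:2]=[CH2:7])=[CH2:6]>>CC(=O)[C@@:4]12CCC[C@H:8]1[CH:3]=[CH:2][CH2:7][CH2:6]2`.

As drawn, from left to right, this step is an intramolecular Diels-Alder reaction.

Two bonds form, C7-C6 and C8-C4. In the drawing C7-C2, C3-C8 and C6-C4 each drop to a single bond, while C2-C3 rises to a double bond. The drawn product joins a five-membered ring to a six-membered ring at a shared bond, and the acetyl group stays on C4. The path treated here is the trans one, s-trans at the carbonyl group on C4.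

From these structures the forecaster reasoned that the acetyl group would draw electron density out of the alkene and leave C6 as the point of first attack. C8-C4 was expected to trail because C4 would become a quaternary centre. The short chain should offset this only in part. The forecaster concluded that C7-C6 would change ahead of C8-C4. It reasoned that nothing would stabilise a charge at C8 or C3, so the path should run in a single stage; that premise is mistaken, since a charge at C8 would be stabilised by allylic delocalisation to C2. The forecaster judged that the acetyl group would lower the barrier and that the trans ring fusion would add some cost. It expected a central transition state with both bonds partly formed.

The level is B3LYP-D3(BJ)/def2-SVP in the gas phase, the energies are given in electronic energy and a barrier is counted from the minimum at the reactant end of the path, unless something else is named. By bond order is meant the Wiberg bond order in the IAO basis.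

Where does the transition state lie? The transition state is reached at 46% of the stretch of the path in which the bonds change. For the forming bonds C7-C6 and C8-C4, at 46% of the stretch of the path in which the bonds change, the electronic energy at B3LYP-D3(BJ)/def2-SVP in the gas phase is 17.9 kcal/mol above the minimum at the reactant end of the path, with C7-C6 at 2.19 Å (bond order 0.41), C8-C4 at 2.32 Å (0.26).

The calculation gives a barrier that comes to 22.9 kcal/mol above the minimum at the reactant end of the path, in electronic energy at ωB97M-V/def2-TZVP//B3LYP-D3(BJ)/def2-SVP in the gas phase. The path itself has a barrier that comes to 17.9 kcal/mol above the minimum at the reactant end of the path, in electronic energy at B3LYP-D3(BJ)/def2-SVP in the gas phase. The blind forecast of 22.0 kcal/mol for the barrier in electronic energy above the minimum at the reactant end of the path at B3LYP-D3(BJ)/def2-SVP in the gas phase was 4.1 kcal/mol too high. As to the place of the saddle point, the blind forecast that the transition state would be central does not hold: early or late is judged here by the bond orders: on average the two forming bonds have come 34% of their way at the transition state (early under 40%, late over 60%), which makes it early; the place on the way, in per cent of the stretch, is a second measure.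

Do the two forming bonds change in one movement or one after the other? C7-C6 has made half of its change by 51% of the stretch of the path in which the bonds change, and C8-C4 has made half of its change by 62% of that stretch. On the sequence, the blind forecast that C7-C6 would change before C8-C4 along the path has the numbers leaning in its favour: they put C7-C6 ahead, though not by enough on every measure for a firm call. The forecast that the path would run in one stage holds: the path has a single stage.

Back at C7-C6 and C8-C4, at 96% of the stretch of the path in which the bonds change, the electronic energy at B3LYP-D3(BJ)/def2-SVP in the gas phase is 16.7 kcal/mol below the minimum at the reactant end of the path, with C7-C6 at 1.60 Å (bond order 0.97), C8-C4 at 1.75 Å (0.83). The path goes on beyond the point at 96% of that stretch: the energy there is still 9.4 kcal/mol above the minimum at the product end of the path. The step has a -26.1 kcal/mol reaction energy between the minima at the two ends of the path, in electronic energy at B3LYP-D3(BJ)/def2-SVP in the gas phase.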